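`CO[c:9]1[cH:2][cH:5]o[cH:3]1.C/[N:6]=[CH:8]/c1ccoc1`

Six atoms make up the ring in which the bonds change: C3, C9, C2 and C5 of the furan `CO[c:9]1[cH:2][cH:5]o[cH:3]1`, and C8 and N6 of `C/[N:6]=[CH:8]/c1ccoc1`. The methoxy group stands on C9, with C3 as its neighbour and C2 between it and C5. The carbon-nitrogen double bond spans C8 and N6, and C8 carries a second furan ring.

In which ways can these six atoms join? C3 and C5 both stand next to the ring oxygen, and each takes up one new bond. In the meta orientation C3-C8 and C5-N6 form, as drawn in `CO[c:9]1[cH:2][cH:5]o[cH:3]1.C/[N:6]=[CH:8]/c1ccoc1>>CO[C:9]1=[CH:2][C@@H:5]2O[C@H:3]1[C@H:8](c1ccoc1)[N:6]2C`. In the para orientation C5-C8 and C3-N6 form, as drawn in `CO[c:9]1[cH:2][cH:5]o[cH:3]1.C/[N:6]=[CH:8]/c1ccoc1>>CO[C:9]1=[CH:2][C@@H:5]2O[C@H:3]1[N:6](C)[C@H:8]2c1ccoc1`. On every path C8-N6 drops to a single bond, C3-C9 and C2-C5 drop to single bonds, and C9-C2 rises to a double bond. Each orientation goes by two names, endo and exo, and that makes four paths. What separates them at their transition states, and how high is each barrier?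

Charges are IAO charges and bond orders are Wiberg bond orders in the IAO basis, at B3LYP-D3(BJ)/def2-SVP. In those terms, how far have the new bonds come at each transition state? As for the position along the path, the transition state is central in all four paths. In the meta orientation, C3-C8 has covered 43% of the way to its product bond order at the transition state of the endo meta path, and C5-N6 has covered 55% of the way to its product bond order. Its exo partner has the same two bonds: C3-C8 has covered 49% of the way to its product bond order at the transition state of the exo meta path, and C5-N6 has covered 54% of the way to its product bond order. The para orientation brings the other pair of bonds: C5-C8 has covered 47% of the way to its product bond order at the transition state of the exo para path, and C3-N6 has covered 51% of the way to its product bond order. On its endo partner, C5-C8 has covered 43% of the way to its product bond order at the transition state of the endo para path, and C3-N6 has covered 55% of the way to its product bond order.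

How high are the four barriers? Energies are given in electronic energy at ωB97M-V/def2-TZVP//B3LYP-D3(BJ)/def2-SVP in the gas phase and a barrier is counted from the separated molecules, unless something else is named. For the four paths, in rising order of the barrier in electronic energy above the separated molecules at ωB97M-V/def2-TZVP//B3LYP-D3(BJ)/def2-SVP in the gas phase: the endo meta path, 24.9 kcal/mol; the exo meta path, 27.2 kcal/mol, and the exo para path, 27.4 kcal/mol, about the same; the endo para path, 28.6 kcal/mol.

What does the choice of endo or exo do within the meta orientation? The barrier in electronic energy above the separated molecules at ωB97M-V/def2-TZVP//B3LYP-D3(BJ)/def2-SVP in the gas phase of the exo meta path lies 2.3 kcal/mol above that of the endo meta path, and the endo meta path is favoured over the exo meta path, of the paths computed. Set beside the para orientation, the barrier in electronic energy above the separated molecules at ωB97M-V/def2-TZVP//B3LYP-D3(BJ)/def2-SVP in the gas phase of the exo para path lies 2.5 kcal/mol above that of the endo meta path. For its endo partner, the barrier in electronic energy above the separated molecules at ωB97M-V/def2-TZVP//B3LYP-D3(BJ)/def2-SVP in the gas phase of the endo para path lies 3.7 kcal/mol above that of the endo meta path. The series spans a range of 3.7 kcal/mol between the lowest and the highest value of the barrier in electronic energy above the separated molecules at ωB97M-V/def2-TZVP//B3LYP-D3(BJ)/def2-SVP in the gas phase in the series.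

Each path also ends at its own product. The calculation gives a reaction energy of -7.9 kcal/mol in electronic energy between the separate, relaxed molecules of the two sides at ωB97M-V/def2-TZVP//B3LYP-D3(BJ)/def2-SVP in the gas phase on the endo meta path. Beside it stands a reaction energy of -6.1 kcal/mol in electronic energy between the separate, relaxed molecules of the two sides at ωB97M-V/def2-TZVP//B3LYP-D3(BJ)/def2-SVP in the gas phase on the exo meta path. The para orientation shows a reaction energy of -6.6 kcal/mol in electronic energy between the separate, relaxed molecules of the two sides at ωB97M-V/def2-TZVP//B3LYP-D3(BJ)/def2-SVP in the gas phase on the exo para path. Its endo partner has a reaction energy of -7.2 kcal/mol in electronic energy between the separate, relaxed molecules of the two sides at ωB97M-V/def2-TZVP//B3LYP-D3(BJ)/def2-SVP in the gas phase on the endo para path. Does the reaction energy go along with the barrier here?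

Among the four paths, in two of the three pairs that differ in both, the lower barrier in electronic energy above the separated molecules at ωB97M-V/def2-TZVP//B3LYP-D3(BJ)/def2-SVP in the gas phase goes with the lower reaction energy between the separate, relaxed molecules of the two sides, in the other one with the higher: the two do not go one way together; in two further pairs the barrier differs though the reaction energy does not.

Now the charges at the transition states. The furan carbon that takes the new bond to N6 is C5 in the meta orientation and C3 in the para orientation. In the meta orientation that atom appears as C5 with a charge of 0.14 e at the transition state of the endo meta path and as C5 with a charge of 0.14 e at the transition state of the exo meta path. The para orientation has C3 with a charge of 0.11 e at the transition state of the exo para path and C3 with a charge of 0.11 e at the transition state of the endo para path. What of the furan carbon that takes the new bond to C8? In the meta orientation the calculation has C3 with a charge of -0.02 e at the transition state of the endo meta path and C3 with a charge of -0.02 e at the transition state of the exo meta path. In the para orientation it has C5 with a charge of 0.04 e at the transition state of the exo para path and C5 with a charge of 0.02 e at the transition state of the endo para path.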